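`Fc1ccccc1[C@@H:1]([CH3:8])[O:7][CH:4]=[O:9]>>Fc1ccccc1[CH:1]=[CH2:8].[O:7]=[CH:4][OH:9]`

`NC(=O)[C@@H:1]([CH3:8])[O:7][CH:4]=[O:9]>>NC(=O)[CH:1]=[CH2:8].[O:7]=[CH:4][OH:9]`

The two reactions drawn here belong to one class: read from left to right, each is an ester pyrolysis (syn elimination of an acid from a carboxylic or carbonic ester).

In both reactions the reacting part of the molecule is a formate ester: C1 carries one hydrogen, the methyl carbon C8 and the ester oxygen O7, O7 is bonded to the formyl carbon C4, and C4 is doubly bonded to O9. The bonds drawn as changing are likewise shared by the two reactions. H8-O9 forms, H8-C8 breaks and C1-O7 breaks. C8-C1 rises to a double bond, O7-C4 rises to a double bond, and C4-O9 drops to a single bond. The reacting atoms C1, O7, C4, O9, H8 and C8 form a ring of six atoms at the transition state. The one group that differs is the substituent on C1. In the 2-fluorophenyl member it is a benzene ring attached through one ring carbon, with fluorine on the neighbouring ring carbon. In the carbamoyl member it is a carbonyl group bearing an amino group, attached through its carbonyl carbon. This group sits directly on C1, a reacting atom whose bonds to O7 and C8 both change, and its own bonds stay as drawn. Each reaction gives formic acid and an alkene in which that group remains on C1.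

One set of geometries, from the gas phase, serves both media; the two barriers have the same kind of zero: the reactant at its lowest located minimum; no lower barrier is named where the two lie within 1.0 kcal/mol; all barriers here are electronic energies from one level, B3LYP-D3(BJ)/def2-SVP.

The 2-fluorophenyl member comes to a barrier of 43.5 kcal/mol in the gas phase, the carbamoyl member to one of 48.2 kcal/mol; the gap is 4.7 kcal/mol, and the lower barrier is the 2-fluorophenyl member's.

For the 2-fluorophenyl member the barrier in a conductor-like polarizable continuum model of acetonitrile is 40.8 kcal/mol, for the carbamoyl member it is 48.0 kcal/mol, a gap of 7.2 kcal/mol with the 2-fluorophenyl member as the lower.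

Going from the gas phase to the conductor-like model of acetonitrile, the barrier of the 2-fluorophenyl member moves by -2.7 kcal/mol, that of the carbamoyl member by -0.2 kcal/mol; with its sign, as the carbamoyl member's barrier less the 2-fluorophenyl member's, the gap reads +4.7 kcal/mol and then +7.2 kcal/mol: a move of 2.5 kcal/mol.

Across 195 counted pairs of 216 reactions in this class, 0.6 kcal/mol is the median size of a barrier's move and 0.6 kcal/mol that of a gap's; eight of ten gaps move by 1.4 kcal/mol or less; of the 136 pairs whose gap is called in the gas phase, the order in the conductor-like model of acetonitrile is the same in 129, the reverse in none and too close to call in 7; this pair is one of those counted.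

Should a further pair of this class come up, the gap in the conductor-like model of acetonitrile is estimated as the gap in the gas phase, plus or minus 1.4 kcal/mol in eight cases of ten; a barrier by itself moves by 0.6 kcal/mol in the median, no further than a gap (0.6 kcal/mol); how true the continuum model is lies outside these numbers.

For this pair the gap's move is 2.5 kcal/mol: beyond the 1.4 kcal/mol that covers eight cases of ten; the pair's order holds: the 2-fluorophenyl member has the lower barrier in the gas phase and in the conductor-like model of acetonitrile.

How often such an estimate holds was counted on some computed cases of the class; for further cases it may hold less often.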